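Look at the groups around the reacting atoms. One ring carbon of the left-hand structure carries two methyl ester groups, the ring nitrogen carries a benzene ring with a chlorine on the carbon next to the point of attachment, and the third ring atom is a plain methylene carbon: `COC(=O)[C:3]1(C(=O)OC)[CH2:9][N:5]1c1ccccc1Cl>>COC(=O)[C-:3](C(=O)OC)[N+:5](c1ccccc1Cl)=[CH2:9]`. The step drawn here, read from left to right, is a ring opening of an aziridine to an azomethine ylide.

The left-hand molecule has a three-membered ring made of C3, C9 and N5. C3 carries no hydrogen: its four bonds go to the two ester carbons, to C9 and to N5. C9 carries two hydrogens, and its other two bonds go to C3 and N5. N5 has three bonds, to C3, to C9 and to a carbon of the chlorinated benzene ring, and it bears no hydrogen. The ester groups and the chlorinated ring are drawn the same on both sides of the arrow, and none of their bonds change.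

One ring bond is lost in this step: C3-C9 breaks. This is the carbon-carbon bond of the ring. N5-C9 rises to a double bond, while the remaining carbon-nitrogen bond of the ring stays single as drawn. No new pair of atoms is joined. The product is an open chain of C3, N5 and C9 with N5 in the middle. N5 now bears a formal positive charge, C3 bears a formal negative charge between its two ester groups, and C9 is a methylene end.

Geometries from B3LYP-D3(BJ)/def2-SVP; on them electronic energies in the gas phase, barriers from the reactant at its lowest located minimum. The barrier of this step: 30.4 kcal/mol at B3LYP-D3(BJ)/def2-SVP; 37.7 kcal/mol at ωB97M-V/def2-TZVP; the move, +7.3 kcal/mol. The class's own record, 57 steps computed alike: a median move of +8.1 kcal/mol, eight of ten from +7.3 kcal/mol to +8.3 kcal/mol: this step lies at the lower edge of that span. In eight of ten or more of these steps the class's median, added to the barrier at B3LYP-D3(BJ)/def2-SVP, gave the barrier at ωB97M-V/def2-TZVP to within 0.8 kcal/mol: on a next step of the class computed alike allow for that much. On this step itself 30.4 kcal/mol with the median added gives 38.5 kcal/mol, 0.8 kcal/mol from the 37.7 kcal/mol at ωB97M-V/def2-TZVP: within that allowance.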